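What is the barrier of this step in two kinds of calculation, and what do I allow for on the next step of its class?

Start with the groups on the reacting atoms in the reaction as drawn: `C[C@:7]1([CH:3]=O)[CH:2]=[CH:4][CH:5]=[C:1]1c1ccncc1>>C[C:7]1=[C:1](c2ccncc2)[CH:5]=[CH:4][C@@H:2]1[CH:3]=O`. As drawn, from left to right, this step is a [1,5]-sigmatropic shift of an acyl group around a cyclopentadiene ring.

The reactant has a ring of five carbons, in the order C7, C2, C4, C5, C1 and back to C7. C7 is the one ring carbon with four single bonds. Besides its two ring neighbours it carries a methyl group and a formyl group, whose carbon is C3. C3 bears one hydrogen and a double bond to oxygen. One neighbour of C7 is C2, a ring carbon with one hydrogen, doubly bonded to C4. The other neighbour of C7 is C1, which has no hydrogen and carries a pyridine ring, joined through the carbon opposite the pyridine nitrogen. C1 is doubly bonded to C5. C4 and C5 each bear one hydrogen and are joined by a single bond.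

Now the changes. C3-C7 breaks and C3-C2 forms. The other changes lie in the ring. C2-C4 drops to a single bond. C5-C1 drops to a single bond. C4-C5 rises to a double bond. C7-C1 rises to a double bond.

In the product, C2 is the ring carbon with four single bonds, bearing one hydrogen and the formyl group. C7, with its methyl group, and C1, with its pyridine ring, now share a ring double bond.

Barriers from the reactant at its lowest located minimum, in electronic energy, in the gas phase, on geometries optimised at B3LYP-D3(BJ)/def2-SVP. The barrier of this step: 13.9 kcal/mol at M06-2X/def2-TZVP; 15.3 kcal/mol at ωB97M-V/def2-TZVP; the move, +1.4 kcal/mol. Of its class 136 steps are computed alike: for them that move has a median of +1.6 kcal/mol, and eight of ten lie between +1.2 kcal/mol and +1.9 kcal/mol: this step lies inside that span. Add the class's median to a barrier at M06-2X/def2-TZVP: in eight of ten or more of these steps the sum lay within 0.4 kcal/mol of the barrier at ωB97M-V/def2-TZVP; on a next step of the class allow for as much. For this step too the sum came within the allowance: 15.5 kcal/mol, 0.2 kcal/mol from its barrier at ωB97M-V/def2-TZVP; with nothing added the two barriers lie 1.4 kcal/mol apart; this step is itself among the 136 steps counted.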